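Begin at the reactant end and believe only what is drawn: `Cl[C:6]#[N+:8][O-:4].CC[C:7](C(F)(F)F)=[O:3]>>CC[C@@:7]1(C(F)(F)F)[O:4][N:8]=[C:6](Cl)[O:3]1`. The step drawn here, read from left to right, is a 1,3-dipolar cycloaddition of a nitrile oxide to a carbonyl group.

What exactly stands on the left? There are two separate molecules. In `Cl[C:6]#[N+:8][O-:4]`, C6 carries the chlorine and a triple bond to N8; N8 bears a formal positive charge and is joined to O4, which bears a formal negative charge. In `CC[C:7](C(F)(F)F)=[O:3]`, C7 carries an ethyl group and a trifluoromethyl group and has a double bond to O3. C6 and O3 belong to different molecules, and so do O4 and C7.

What must change to reach `CC[C@@:7]1(C(F)(F)F)[O:4][N:8]=[C:6](Cl)[O:3]1`? Two bonds form: C6-O3 and O4-C7. O3-C7 drops to a single bond. C6-N8 stands triple on the left and double on the right. The chlorine stays on C6, and the ethyl and trifluoromethyl groups stay on C7, which now has four different neighbours. The ring as drawn holds five atoms: C7, O4, N8, C6 and O3. The formal charges are gone from the right-hand side.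

A drawing names bonds and gives no heights, and a sceptic takes no height from it. Three things stay open. How high is the barrier? Where on the path does the transition state lie? Is that transition state early or late?

Every number from here on has its terms: the setting, unless another is named: electronic energy, B3LYP-D3(BJ)/def2-SVP, the gas phase, with a barrier measured from the complex of the two partners. The bond orders are of Wiberg's kind, in the IAO basis.

Start with the atoms that must meet: how far is C6 from O3, how far is O4 from C7, and at what energy? 2% of the way along the stretch of the path in which the bonds change, the electronic energy at B3LYP-D3(BJ)/def2-SVP in the gas phase lies 6.1 kcal/mol above the complex of the two partners; C6-O3 measures 2.42 Å (bond order 0.04), O4-C7 measures 2.40 Å (0.09).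

Where, then, does the transition state lie? 38% of the stretch of the path in which the bonds change lies before the transition state.

How high does it stand? The calculation gives a barrier that comes to 11.8 kcal/mol above the complex of the two partners, in electronic energy at B3LYP-D3(BJ)/def2-SVP in the gas phase. Beside it stands a barrier that comes to 12.6 kcal/mol above the complex of the two partners, in electronic energy at ωB97M-V/def2-TZVP//B3LYP-D3(BJ)/def2-SVP in the gas phase.

Early or late? Early or late is judged here by the bond orders: on average the two forming bonds have come 27% of their way at the transition state (early under 40%, late over 60%), which makes it early; the place on the way, in per cent of the stretch, is a second measure. The path has a single stage.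

Back to C6-O3 and O4-C7: what do these two bonds measure further along? 76% of the way along the stretch of the path in which the bonds change, the electronic energy at B3LYP-D3(BJ)/def2-SVP in the gas phase lies 7.5 kcal/mol below the complex of the two partners; C6-O3 measures 1.59 Å (bond order 0.80), O4-C7 measures 1.77 Å (0.68). The path goes on beyond the point at 76% of that stretch: the energy there is still 26.9 kcal/mol above the minimum at the product end of the path. For the whole step, the calculation returns a reaction energy that comes to -34.4 kcal/mol between the minima at the two ends of the path, in electronic energy at B3LYP-D3(BJ)/def2-SVP in the gas phase. This step's reaction energy is better taken from ωB97M-V/def2-TZVP, which on the same geometries gives -43.4 kcal/mol.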